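Question: for the fragmentation `O[CH2:5][CH:4](O)[O:9][CH:3]=[O:6]>>[O+:6]#[C-:3].O[CH:4]=[O:9].O[CH3:5]`, what did a forecaster who saw only the structures expect of the transition state and the barrier, and what does the calculation give?

The forecaster thought at once of a fragmentation in which several bonds change in one motion. It pictured H3 as a hydride handed from the formyl carbon to the hydroxymethyl carbon. The forecaster reasoned that the hydroxyl group on C4 would feed electron density toward O9 and so help C4 toward a carbonyl carbon. It reasoned that the hydroxyl group on C5 should steady the carbanion-like character expected there. Against this help, the forecaster argued that giving up a carbon-carbon bond, a bond from carbon to hydrogen and an ester carbon-oxygen bond at once would be costly, and that the hydride would have to bridge a small ring. The departing carbon monoxide was thought to gain only weak stabilisation at the saddle point. The barrier was therefore expected to be high. For the geometry, the forecaster pictured a hydride held between its two carbons, with both of its bonds expected to be stretched. The forecaster judged the two sides to be close in energy, so the transition state should be central.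

Now the structures as drawn. The reactant `[O:6]=[CH:3][O:9][CH:4](O)[CH2:5]O` is a formate ester whose ester oxygen O9 is bonded to C4, and C4 carries a hydroxyl group and the hydroxymethyl carbon C5. The products are `[C-:3]#[O+:6]`, `[O:9]=[CH:4]O` and `[CH3:5]O`. Between the two pictures C5-H3 forms, while C3-H3 breaks, C4-C5 breaks and C3-O9 breaks. The reacting atoms H3, C3, O9, C4 and C5 make up a ring of five atoms at the transition state.

What does that ring look like? The calculation gives lengths of 1.46 Å for C5-H3 and 1.30 Å for C3-H3 and 2.26 Å for C4-C5 and 1.67 Å for C3-O9 at the transition state. On the two bonds to H3: C5-H3 at the transition state, 1.46 Å, is longer than C3-H3, 1.30 Å. For what comes next, the charges are IAO charges and the bond orders are of Wiberg's kind, in the IAO basis, at B3LYP-D3(BJ)/def2-SVP on the data set's geometries. For the hydrogen the calculation gives a bond order of 0.55 for C3-H3 at the transition state and a bond order of 0.35 for C5-H3. On how far these two have come: at the transition state, C3-H3 and C5-H3 are about equally far along. The heavy-atom frame shows a bond order of 0.37 for C4-C5 at the transition state and a bond order of 0.61 for C3-O9. Of the two carbon-oxygen bonds that remain, the calculation finds a bond order of 2.15 for C3-O6 and a bond order of 1.29 for C4-O9. The charges at the two carbons of the breaking carbon-carbon bond are -0.25 e on C5 and 0.32 e on C4, and the hydrogen carries 0.15 e on H3. Over the whole ring, on average the four forming and breaking bonds stand at 45% of their change in bond order, and the calculation gives a synchronicity of 0.88 at the transition state.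

How high does this saddle point stand? On the convention: what follows is electronic energy at B3LYP-D3/TZVP in the gas phase wherever nothing else is named, with each barrier counted from the reactant as the data set optimised it on its own. The RGD1 data set reports no path followed from this saddle point at a DFT level; it assigned the saddle point to this reaction with a trained classifier; the energies, at B3LYP-D3/TZVP, are the set's own, and the bond orders and charges are ours, at B3LYP-D3(BJ)/def2-SVP on the set's geometries. The calculation gives a 79.9 kcal/mol barrier in electronic energy at B3LYP-D3/TZVP in the gas phase (above the reactant as the data set optimised it on its own). For the balance of the two sides it gives a reaction energy of 18.1 kcal/mol in electronic energy at B3LYP-D3/TZVP in the gas phase (between the molecules of the two sides, each as the data set optimised it on its own). For the back reaction it gives a reverse barrier in electronic energy at B3LYP-D3/TZVP in the gas phase (above the separate products, each as the data set optimised it on its own) that comes to 61.8 kcal/mol.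

The verdicts, item by item. On the forming bond to hydrogen: the blind forecast of 1.50 Å for C5-H3 at the transition state is 0.04 Å longer than the calculated value and counts as a hit. On the breaking bond to hydrogen: the forecast of 1.40 Å for C3-H3 is 0.10 Å longer than the calculated value and counts as a hit. On the place of the transition state: the blind forecast that the transition state would be central holds: this is a central transition state. On the barrier: the blind forecast of 62.0 kcal/mol for the barrier in electronic energy at B3LYP-D3/TZVP in the gas phase (above the reactant as the data set optimised it on its own) lies 17.9 kcal/mol under the calculated value.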